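The reactant is an allyl vinyl ether whose vinyl end carries a trifluoroacetyl group; the product is an aldehyde with the allyl chain on the carbon between the two carbonyl groups.

`O=C(C(F)(F)F)/[CH:3]=[CH:5]\[O:4][CH2:8][CH:1]=[CH2:9]>>O=C(C(F)(F)F)[C@H:3]([CH2:9][CH:1]=[CH2:8])[CH:5]=[O:4]`

Read from the drawing, C3-C9 forms and O4-C8 breaks, and the reacting atoms make a ring of six atoms at the transition state, in a chair shape.

Atom by atom, the IAO charge, at B3LYP-D3(BJ)/def2-SVP, in e at the reactant end of the path, then at the transition state, then at the product end: C3 -0.29, -0.26, -0.20; C5 0.14, 0.19, 0.28; O4 -0.28, -0.39, -0.36; C8 -0.04, -0.10, -0.29; C1 -0.14, -0.16, -0.13; C9 -0.27, -0.20, -0.23.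

O4 is the ether oxygen of the reactant, placed between the vinyl carbon C5 and the allylic methylene carbon C8, and it is drawn as the aldehyde oxygen in the product. By the computed charges, the largest shift toward negative charge among the labelled atoms on the way to the transition state is O4's: 0.11 e.

Bond by bond, the Wiberg order (IAO basis, at B3LYP-D3(BJ)/def2-SVP) at the reactant end of the path, the transition state, the product end: C3-C9 0.00, 0.27, 0.97; O4-C8 0.91, 0.35, 0.00; C5-O4 1.17, 1.52, 1.95; C8-C1 1.03, 1.41, 1.97; C3-C5 1.67, 1.36, 0.95; C1-C9 1.97, 1.54, 1.03.

O4-C8 is the link from the ether oxygen to the allylic methylene group, and C3-C9 joins the vinyl carbon next to the trifluoroacetyl group to the terminal methylene carbon of the allyl chain. In the optimised structure, at the transition state O4-C8, which breaks, has gone through 62% of its change in bond order, the most among the bonds that form or break, and C3-C9, which forms, through 27%, the least.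

A synchronicity of 1 would mean that the bonds that form or break (C3-C9 and O4-C8) have all gone through the same share of their change in bond order at the transition state; it is 0.62, and the bonds that only change their order are not counted in it.

The transition state has a single imaginary frequency of 364i cm-1; of the stretching of the two forming and breaking bonds in that mode O4-C8 makes up the largest share, 54%.

Two of the changing bonds end at O4, the one to the allylic methylene group and the one to the vinyl carbon.

The Wiberg orders of an atom's own changing bonds, summed at the reactant end of the path, then at the transition state, then at the product end: O4 (O4-C8 and C5-O4): 2.08, 1.87, 1.95, with a value at the transition state that is neither its lowest nor its highest by as much as 0.10.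

For the passage of the allyl vinyl ether through the six-atom ring the calculation gives a 32.0 kcal/mol barrier in electronic energy above the reactant at its lowest located minimum at ωB97M-V/def2-TZVP//B3LYP-D3(BJ)/def2-SVP in the gas phase.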